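The structures as drawn are `c1c(S(=O)(Cc2ccc(Cl)cc2)=O)cccc1C(N(c1nnc(Cl)c[c:1]1)C[CH:8]=[CH2:4])=O>>c1(cccc(C(=O)N2c3[c:1](cc(Cl)nn3)[CH2:4][CH:8]C2)c1)S(Cc1ccc(Cl)cc1)(=O)=O`. In the reactant the unpaired electron sits on C1, a ring carbon of a six-membered ring with two adjacent nitrogen atoms and one chlorine substituent. One ring neighbour of C1 carries the amide nitrogen, and that nitrogen bears the allyl group. The carbonyl of the amide stands on a benzene ring that carries a sulfonyl group with a chlorobenzyl substituent. In the allyl group, C4 is the terminal methylene of the double bond, and C8 is its inner carbon, joined to the methylene on nitrogen.

The drawing shows a closure of a six-membered ring by an aryl radical at an allyl group. C4-C1 forms, and C4-C8 falls to a single bond. The product carries the unpaired electron on C8.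

Three questions are open from the drawing alone. How far apart are C4 and C1 at the transition state? How much has the double bond lengthened there? And how high is the barrier?

The calculation yields C4-C1 of length 2.33 Å at the saddle, beside C4-C1 of length 1.50 Å at the path's product end. The alkene unit shows C4-C8 at 1.32 Å at the reactant end, C4-C8 measuring 1.34 Å at the saddle and C4-C8 measuring 1.49 Å in the path's last minimum.

Turning to the energies, the scale is gas-phase free energy (low modes treated after Grimme, 1 atm and 298 K), from the minimum at the start of the path. Behind both energies and geometries stands a neural network potential named OrbMol v2. The calculation gives this step a 4.9 kcal/mol barrier. For the step as a whole it finds a reaction energy of -39.3 kcal/mol from the first minimum to the last. The path was traced from a single initial conformer. The potential approximates ωB97M-V with def2-TZVPD.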